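`C[Si](C)(C)C[S@:7]([CH2:2][CH:6]=[CH2:5])=[O:4]`

Five atoms make up the ring in which the bonds change at the transition state: the sulfur S7, the oxygen O4, and the three carbons C2, C6 and C5 of the chain. The step as drawn is `C[Si](C)(C)C[S@:7]([CH2:2][CH:6]=[CH2:5])=[O:4]>>C[Si](C)(C)C[S:7][O:4][CH2:5][CH:6]=[CH2:2]`. As drawn, from left to right, this step is a [2,3]-sigmatropic rearrangement of an allylic sulfoxide or selenoxide (the Mislow-Evans type).

The structures on the two sides of the arrow say which bonds are at stake. In the reactant, S7 carries the oxygen, the chain through C2, and the trimethylsilylmethyl group, and C5 is the terminal alkene carbon. In the product, the chain hangs on the oxygen through C5, and C2 has become the terminal alkene carbon. The new bond C5-O4 forms and C2-S7 breaks. C6-C2 rises to a double bond, while C5-C6 and S7-O4 each drop to a single bond.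

How high is the saddle point on the way from one structure to the other? Does that height stay put as the bare electronic value is extended, term by term, toward a free energy? And what exactly does each figure for the barrier stand for?

What follows is electronic energy at ωB97M-V/def2-TZVP on geometries from B3LYP-D3(BJ)/def2-SVP in the gas phase wherever nothing else is named, with each barrier counted from the reactant at its lowest located minimum. On that convention, the calculation gives a barrier of 28.4 kcal/mol in electronic energy above the reactant at its lowest located minimum at ωB97M-V/def2-TZVP//B3LYP-D3(BJ)/def2-SVP in the gas phase.

Zero-point energy is the first term to enter, and with it the step shows a barrier of 27.7 kcal/mol in electronic energy with zero-point energy above the reactant at its lowest located minimum at ωB97M-V/def2-TZVP//B3LYP-D3(BJ)/def2-SVP in the gas phase. Going from electronic energy to electronic energy with zero-point energy at B3LYP-D3(BJ)/def2-SVP in the gas phase moves the barrier, counted from the reactant at its lowest located minimum, by 0.7 kcal/mol, which counts as about the same.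

The enthalpy of activation is the difference in enthalpy between the transition state and the reactant, with the thermal energy and the pressure-volume term included alongside the zero-point energy. For this saddle point, that quantity comes out as a barrier of 27.3 kcal/mol in enthalpy above the reactant at its lowest located minimum at ωB97M-V/def2-TZVP//B3LYP-D3(BJ)/def2-SVP in the gas phase. Going from electronic energy to enthalpy at B3LYP-D3(BJ)/def2-SVP in the gas phase lowers the barrier, counted from the reactant at its lowest located minimum, by 1.1 kcal/mol.

Free energy is the next kind to consider, and with all modes treated as harmonic the step has a barrier of 28.5 kcal/mol in free energy (harmonic, 1 atm) above the reactant at its lowest located minimum at ωB97M-V/def2-TZVP//B3LYP-D3(BJ)/def2-SVP in the gas phase. What happens when the low modes are handled differently? That treatment yields a barrier of 28.3 kcal/mol in free energy (low modes after Grimme, 1 atm) above the reactant at its lowest located minimum at ωB97M-V/def2-TZVP//B3LYP-D3(BJ)/def2-SVP in the gas phase. And the standard state? With the same treatment of the low modes, the figure for the new standard state is a barrier of 28.3 kcal/mol in free energy (low modes after Grimme, 1 M) above the reactant at its lowest located minimum at ωB97M-V/def2-TZVP//B3LYP-D3(BJ)/def2-SVP in the gas phase.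

Where does the step lead? The step has a 1.5 kcal/mol reaction energy in electronic energy between the minima at the two ends of the path at ωB97M-V/def2-TZVP//B3LYP-D3(BJ)/def2-SVP in the gas phase. The step also has a -7.8 kcal/mol reaction energy in electronic energy between the minima at the two ends of the path at B3LYP-D3(BJ)/def2-SVP in the gas phase.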